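What is the barrier of this step worth in two kinds of calculation, and what do I allow for on a next step of its class?

Read the groups at the reacting atoms off the structures as drawn: `C[S@:6](=[O:3])[C@@H:1]1C(=O)CCC[CH2:7]1>>C[S:6][OH:3].O=C1CCC[CH:7]=[CH:1]1`. The step drawn here, read from left to right, is a sulfoxide syn elimination.

The reactant is a cyclohexanone, a six-membered carbon ring with one ketone, and it carries a methylsulfinyl group on the ring carbon beside the ketone. That ring carbon is C1. It bears the sulfur S6, one hydrogen, the ketone carbon and C7. S6 bears the methyl group, the oxygen O3 and C1, and both S6 and C1 are drawn with a defined configuration. C7 is the ring methylene on the other side of C1 from the ketone: it bears H7, a second hydrogen, C1 and the next methylene of the ring.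

Five bonds change in this step, and all of them lie among these atoms. H7-C7 breaks and H7-O3 forms, so the hydrogen passes from carbon to oxygen. C1-S6 breaks, and the sulfur parts from the ring with its methyl group and its oxygen. C7-C1 rises to a double bond, and S6-O3 drops to a single bond.

Two molecules come out. One is a small open molecule, a sulfenic acid: S6 now bears the methyl group and O3, O3 bears the former H7, and the sulfur-oxygen bond is drawn single. The other is a cyclohexenone: C1 and C7 now each bear one hydrogen, and the new double bond stands right beside the ketone.

Geometries from B3LYP-D3(BJ)/def2-SVP; on them electronic energies in the gas phase, barriers from the reactant at its lowest located minimum. This step's barrier is 18.8 kcal/mol at B3LYP/def2-SVP and 18.2 kcal/mol at B3LYP-D3(BJ)/def2-SVP: it moves by -0.6 kcal/mol. That move has a median of +0.7 kcal/mol in its class (48 steps computed alike) and runs from -0.3 kcal/mol to +1.4 kcal/mol in eight of ten: this step lies under the lower end of that span. What to allow for on a next step of this class computed alike: 1.0 kcal/mol around the barrier at B3LYP/def2-SVP with the class's median added, as in eight of ten or more of these steps. On this step itself 18.8 kcal/mol with the median added gives 19.5 kcal/mol, 1.3 kcal/mol from the 18.2 kcal/mol at B3LYP-D3(BJ)/def2-SVP: outside that allowance; with nothing added the two barriers lie 0.6 kcal/mol apart; this step is itself among the 48 steps counted. With the geometries unchanged, a better level, ωB97M-V/def2-TZVP, gives this step a barrier of 33.3 kcal/mol.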